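The forecaster could see the structures, the bonds that would change, the level, the medium and the question asked, and it could see no number of the calculation. The step as drawn is `Cl[C:5]1=[CH:1]C[CH:7]=[CH:4]1.FC[CH:9]=[O:3]>>FC[C@H:9]1[C@H:1]2C[C@H:7]([CH:4]=[C:5]2Cl)[O:3]1`. As drawn, from left to right, this step is a hetero-Diels-Alder reaction of a diene with a heterodienophile. Partner A is `Cl[C:5]1=[CH:1]C[CH:7]=[CH:4]1`, which bears C1, C4, C5 and C7, and partner B is `[O:3]=[CH:9]CF`, which bears O3 and C9.

Read from the drawing, partner A is a five-membered ring with chlorine on C5, and its two ring double bonds, C1-C5 and C4-C7, are joined through the C5-C4 single bond. A methylene carbon links C1 and C7 on the other side of the ring. Partner B carries a fluoromethyl group on the carbonyl carbon C9, whose oxygen is O3. Two bonds form, C1-C9 and C7-O3. In the drawn product, C5-C4 rises to a double bond, and C1-C5, C4-C7 and C9-O3 each drop to a single bond. A new six-membered ring closes through C1, C9, O3, C7, C4 and C5, with the methylene carbon as a bridge between C1 and C7.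

From these structures the forecaster reasoned that the carbonyl would be polarized, with C9 as its electrophilic end. It reasoned that C1 should be the more nucleophilic terminus because the chlorine on neighbouring C5 could stabilize developing positive character there. It also reasoned that the inductive pull of the chlorine would hold back C7. The forecaster expected C1-C9 to be the more advanced of the two new bonds at the transition state, with C7-O3 trailing. The forecaster argued that the fluoromethyl group would withdraw electron density from the carbonyl and that this would lower the barrier somewhat. The forecaster judged that the uncatalyzed addition to this aldehyde would still not be fast. It reasoned that the reaction would release only a moderate amount of energy because a carbon-oxygen pi bond would be traded for a sigma bond. The forecaster concluded that the transition state would be central.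

For the calculation, unless the sentence names something else, read every energy as electronic energy at ωB97M-V/def2-TZVP on geometries from B3LYP-D3(BJ)/def2-SVP in the gas phase and every barrier as measured from the separated molecules. The path computed for this step runs through the exo saddle point, though the endo one is lower in energy. Partner A has the HOMO of partner A at -6.2 eV at B3LYP-D3(BJ)/def2-SVP and the LUMO of partner A at -0.9 eV at B3LYP-D3(BJ)/def2-SVP. Partner B has the HOMO of partner B at -7.5 eV at B3LYP-D3(BJ)/def2-SVP and the LUMO of partner B at -1.3 eV at B3LYP-D3(BJ)/def2-SVP. The gap from the HOMO of partner A to the LUMO of partner B at B3LYP-D3(BJ)/def2-SVP, 4.9 eV, is smaller than the gap from the HOMO of partner B to the LUMO of partner A at B3LYP-D3(BJ)/def2-SVP, 6.6 eV. Along the reaction coordinate, the path runs in one stage. The saddle point on that path stands at a barrier that comes to 17.0 kcal/mol above the separated molecules, in electronic energy at ωB97M-V/def2-TZVP//B3LYP-D3(BJ)/def2-SVP in the gas phase. The blind forecast of 23.0 kcal/mol for the barrier in electronic energy above the separated molecules at ωB97M-V/def2-TZVP//B3LYP-D3(BJ)/def2-SVP in the gas phase turned out 6.0 kcal/mol too high. The step as a whole has a -14.9 kcal/mol reaction energy between the separate, relaxed molecules of the two sides, in electronic energy at ωB97M-V/def2-TZVP//B3LYP-D3(BJ)/def2-SVP in the gas phase.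

The geometry of the saddle point comes next. The optimised structure carries a single imaginary frequency of 474i cm-1. C1-C9 makes up 72% of the stretching of the two forming bonds in the imaginary mode, and C7-O3 makes up 28% of the stretching of the two forming bonds in the imaginary mode. For the new carbon-carbon bond, the path ends at a C1-C9 distance of 1.56 Å at the product end of the path, and the saddle point has a C1-C9 distance of 1.92 Å at the transition state. The forecast of 2.05 Å for C1-C9 turned out 0.13 Å too long, which counts as a hit. The new carbon-oxygen bond ends at a C7-O3 distance of 1.46 Å at the product end of the path, and the same saddle point has a C7-O3 distance of 2.17 Å at the transition state. The forecast of 2.25 Å for C7-O3 turned out 0.08 Å too long, which counts as a hit.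

The electronic side can now be read, and the charges are IAO charges and the bond orders are of Wiberg's kind, in the IAO basis, at B3LYP-D3(BJ)/def2-SVP. Between the partners, partner A has given up 0.29 e of charge at the transition state, and partner B has taken up 0.29 e of charge at the transition state. On the carbonyl, C9 goes from 0.26 e on C9 at the reactant end of the path to 0.14 e on C9 at the transition state. O3 goes from -0.38 e on O3 at the reactant end of the path to -0.50 e on O3 at the transition state. On the ring, C1 goes from -0.18 e on C1 at the reactant end of the path to -0.15 e on C1 at the transition state. C7 goes from -0.12 e on C7 at the reactant end of the path to 0.00 e on C7 at the transition state.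

Turning to the bonds themselves, the bond order of C7-O3 at the transition state, 0.29, is smaller than that of C1-C9, 0.53. The ring carbons show a C5-C4 bond order of 1.40 at the transition state, a C1-C5 bond order of 1.28 and a C4-C7 bond order of 1.46. The carbonyl shows a C9-O3 bond order of 1.40. C1-C9 has made 55% of its change in bond order, and C7-O3 has made 31% of its change in bond order. The two forming bonds have made 43% of their change in bond order on average. As to the look of the saddle point, the blind forecast that the transition state would be central holds: the saddle point is central.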